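What could the forecaster see, and what could it not? It had the drawn structures and the bonds that change, and it had no number from the calculation. The drawing was this: `[N+](=O)([O-])c1oc(cc1)/[CH:7]=[CH:8]/C(=O)c1cccs1.[CH:3]1=[CH:1][CH:2]=[CH:5]C1.N(c1ccccc1)c1c(Nc2ccccc2)c(c1=O)=O>>[C@H:5]12C[C@@H:3]([CH:1]=[CH:2]2)[C@H:8]([C@@H:7]1c1ccc(o1)[N+](=O)[O-])C(=O)c1cccs1.O=c1c(c(Nc2ccccc2)c1Nc1ccccc1)=O`. In kind, the step is a Diels-Alder reaction of an unsaturated carbonyl compound with a thiourea or squaramide beside it. On the left stand the substrate, the cyclopentadiene and the diphenylsquaramide. On the right stand the product and the unchanged diphenylsquaramide. In the substrate C8 carries the thiophene ketone and C7 carries the nitrofuran ring. C5 and C3 are the two ends of the diene unit, and C7-C5 and C8-C3 are the two bonds that form.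

What has to be known? The height of the barrier and the length of each new bond at the saddle point. The forecaster reasoned that the diphenylsquaramide would bind the ketone oxygen through its two nitrogen-hydrogen groups. It thought that this contact would make the alkene more electron-poor. The forecaster judged that the ketone and the nitrofuryl ring would pull against each other. The forecaster concluded that the bound ketone would be the stronger acceptor and would make C7 the more electrophilic carbon. The forecaster expected a transition state with C7-C5 clearly shorter than C8-C3. The forecaster reasoned that a substituent on each alkene carbon would slow the reaction, set beside a simple vinyl ketone. It thought that the bound diphenylsquaramide and the nitrofuryl ring would offset this. The forecaster assumed that attraction between the partners would raise the barrier. It guessed a value for the barrier and a length for each new bond.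

Now the numbers, and what stands behind them. A neural network potential named OrbMol v2 gave geometries and energies. The potential was fitted to ωB97M-V with def2-TZVPD. Energies and geometries both include a correction from a small network taught on similar steps at the potential's target DFT level. The measure is gas-phase electronic energy, from the minimum at the start of the path; in that minimum the molecules form one complex.

How high is the climb? The computation yields a 16.2 kcal/mol barrier. The blind forecast of 14.0 kcal/mol for the barrier was 2.2 kcal/mol too low. And the step as a whole? It comes with an energy change of -21.1 kcal/mol between the minima at either end, where the products lie together as one complex. Just one starting conformer and arrangement of the partners was followed.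

Next, the bonds themselves. The bond orders are Wiberg values, by GFN2-xTB. Between the reactants and the product, C8-C7, C5-C2 and C1-C3 each drop to a single bond, and C2-C1 becomes a double bond. How much of this shows in the one picture at the transition state? The computed values are C8-C7 with a bond order of 1.38 in the transition state, C5-C2 with a bond order of 1.41 and C1-C3 with a bond order of 1.50. The remaining bond of the diene unit appears as C2-C1 with a bond order of 1.39. The two new bonds appear as C7-C5 with a bond order of 0.37 and C8-C3 with a bond order of 0.22.

What distances belong to the finished bonds? The calculation returns C7-C5 of length 1.57 Å at the product end of the path and a C8-C3 distance of 1.58 Å at the product end.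

Now the other picture, one new bond at a time. The optimised structure shows C7-C5 measuring 2.07 Å in the transition state. The guess of 2.08 Å for C7-C5 proved 0.01 Å too long. And the second new bond? Here the same structure has C8-C3 measuring 2.40 Å at the saddle. The guess of 2.58 Å for C8-C3 proved 0.18 Å too long. A hydrogen bond that is not drawn joins a hydrogen on nitrogen of the diphenylsquaramide to a carbonyl oxygen at all three points. Not drawn is a hydrogen bond at all three points, from another hydrogen on nitrogen of the diphenylsquaramide to a carbonyl oxygen. The carbonyl group on the alkene lies under the diene (endo), and the other approach is not told here.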